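`Cc1ccc([C:3]2=[CH:5][CH2:2][C:7](=[O:6])[C@H:1]2C)cc1`

Which of the bonds C2-C7, C1-C7, C2-C5, C3-C1, C5-C3 and C7-O6 have to be made or broken in `Cc1ccc([C:3]2=[CH:5][CH2:2][C:7](=[O:6])[C@H:1]2C)cc1>>Cc1ccc(/[C:3]([CH:5]=[CH2:2])=[CH:1]/C)cc1.[C-:7]#[O+:6]`?

As drawn, from left to right, this step is a cheletropic loss of carbon monoxide from a cyclic ketone to a diene.

Two bonds break, C2-C7 and C1-C7, and both of them end at the carbonyl carbon C7. No pair of atoms that stands apart in the reactant becomes bonded. The other four bonds stay in place and change their order.

What is the reactant? It is a five-membered carbon ring, with C3, C5, C2, C7 and C1 in that sequence around it. C7 carries the ketone oxygen O6. The ring's one carbon-carbon double bond joins C3 and C5, and C2 and C1 stand between that double bond and C7, one on each side.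

What sits at the reacting atoms? C2 is a methylene group with two hydrogens. C5 bears one hydrogen. C3 bears a para-methylphenyl group and no hydrogen. C1 bears one hydrogen and a methyl group, and it is a stereocentre as drawn.

What leaves, and what stays? C7 and O6 depart as carbon monoxide, `[C-:7]#[O+:6]`, and C7-O6 rises to a triple bond. In the carbon chain left behind, C2-C5 rises to a double bond, C3-C1 rises to a double bond, and C5-C3 drops to a single bond. The product `[CH2:2]=[CH:5]/[C:3](=[CH:1]\C)c1ccc(C)cc1` is an open-chain diene: C2 is now a terminal methylene, and the methyl group on C1 stands trans to the aryl group on C3.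

Electronic energies in the gas phase, barriers from the reactant at its lowest located minimum; both levels on geometries from B3LYP-D3(BJ)/def2-SVP. Between B3LYP-D3(BJ)/def2-SVP and B3LYP-D3(BJ)/def2-TZVP this step's barrier moves by -4.1 kcal/mol: from 58.1 kcal/mol to 54.0 kcal/mol. For that change the class's median is -3.5 kcal/mol over 378 steps computed alike; eight of ten lie between -4.0 kcal/mol and -2.7 kcal/mol; this step lies under the lower end of that span. A next step of this class computed alike: its barrier at B3LYP-D3(BJ)/def2-SVP plus the class's median, give or take 0.8 kcal/mol, is what to expect at B3LYP-D3(BJ)/def2-TZVP: it held in eight of ten or more of these steps. For this step too the sum came within the allowance: 54.6 kcal/mol, 0.6 kcal/mol from its barrier at B3LYP-D3(BJ)/def2-TZVP.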